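Picture yourself where the forecaster sat. What was there to see? The drawn structures, the list of bonds that change, and the questions to be answered. What was hidden? Every number of the calculation.

Look at the drawing yourself: `C[CH:7](CC[CH:6]=[CH2:8])[CH:9](O)[OH:2]>>[H]/[O+]=[C-:9]/[OH:2].C[CH:7]1CC[CH:6]1[CH3:8]`. In the reactant `[CH2:8]=[CH:6]CC[CH:7](C)[CH:9](O)[OH:2]`, C9 carries two hydroxyl groups, the hydrogen H9 and the chain carbon C7. At the far side of the chain sits the double bond between C6 and C8. Set the product side next to it. C9-C7 breaks and C9-H9 breaks. C8-H9 forms and C7-C6 forms, so a four-membered carbon ring closes in `C[CH:7]1CC[CH:6]1[CH3:8]`. The second product, `[H]/[O+]=[C-:9]/[OH:2]`, keeps C9 and both oxygens. C6-C8 drops to a single bond, and the bond between C9 and the unlabelled oxygen rises to a double bond as drawn.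

How did the forecaster go on from there? The forecaster reasoned that expelling a carbene fragment is costly in itself. It thought that the two hydroxyl groups would soften this cost somewhat. The forecaster argued that closing a small ring from an open chain should add to the price, and that the geometry needed for it would be awkward. The forecaster judged the reactant to be comfortable, so the step was expected to be strongly uphill. From that the forecaster inferred a late transition state. The hydrogen was expected to stand closer to C8 than to C9, with the old bond to C9 stretched. For the barrier the forecaster expected a very high value, with some relief from the hydroxyl groups and from the cyclic arrangement.

Now to what the calculation gives. At the saddle point the reacting atoms form a ring of five atoms, and the geometry shows 1.31 Å for C8-H9 and 2.21 Å for C7-C6 and 1.50 Å for C9-H9 and 2.33 Å for C9-C7 at the transition state.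

How far has each bond changed there? A word on definitions: the bond orders are of Wiberg's kind, in the IAO basis and the charges are IAO charges, at B3LYP-D3(BJ)/def2-SVP on the data set's geometries. On the two forming bonds: C8-H9 has made 53% of its change in bond order at the transition state, and C7-C6 has made 49% of its change in bond order. On the two breaking bonds: C9-H9 has made 58% of its change in bond order, and C9-C7 has made 67% of its change in bond order. Over all four: on average the four forming and breaking bonds stand at 57% of their change in bond order. The bond between C9 and its labelled oxygen comes out with a C9-O2 bond order of 1.23, and the former double bond with a C6-C8 bond order of 1.32. You can also look at the charges, where the calculation gives 0.22 e on C9 and -0.43 e on C8.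

Next come the energies, and you need the convention for them: barriers are counted from the reactant as the data set optimised it on its own; unless something else is named they are given in electronic energy, in the gas phase, at B3LYP-D3/TZVP. The RGD1 data set reports no path followed from this saddle point at a DFT level; it assigned the saddle point to this reaction with a trained classifier; the energies, at B3LYP-D3/TZVP, are the set's own, and the bond orders and charges are ours, at B3LYP-D3(BJ)/def2-SVP on the set's geometries.

How high is the climb? The calculation gives a barrier in electronic energy at B3LYP-D3/TZVP in the gas phase (above the reactant as the data set optimised it on its own) that comes to 107.8 kcal/mol. Between the two sides it gives a reaction energy of 54.8 kcal/mol in electronic energy at B3LYP-D3/TZVP in the gas phase (between the molecules of the two sides, each as the data set optimised it on its own). For the way back it gives a 53.0 kcal/mol reverse barrier in electronic energy at B3LYP-D3/TZVP in the gas phase (above the separate products, each as the data set optimised it on its own).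

Now go through the items one at a time. On the barrier: the blind forecast of 68.0 kcal/mol for the barrier in electronic energy at B3LYP-D3/TZVP in the gas phase (above the reactant as the data set optimised it on its own) came out 39.8 kcal/mol too low. On the character of the saddle point: the blind forecast that the transition state would be late does not hold: this is a central transition state. On the forming bond to hydrogen: the blind forecast of 1.35 Å for C8-H9 at the transition state came out 0.04 Å too long, which counts as a hit. On the breaking bond to hydrogen: the forecast of 1.50 Å for C9-H9 came out exactly right, which counts as a hit.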